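Pentafluorophenyl member, then 4-chlorophenyl member, each as drawn: `C[N+:5]([B-:2](F)(F)[CH2:7][C:3](c1c(F)c(F)c(F)c(F)c1F)=[CH2:8])=[CH2:9]>>C[N:5]([B:2](F)F)[CH2:9][CH2:8][C:3](c1c(F)c(F)c(F)c(F)c1F)=[CH2:7]` and `C[N+:5]([B-:2](F)(F)[CH2:7][C:3](c1ccc(Cl)cc1)=[CH2:8])=[CH2:9]>>C[N:5]([B:2](F)F)[CH2:9][CH2:8][C:3](c1ccc(Cl)cc1)=[CH2:7]`.

One class holds both reactions shown: taken from left to right as drawn, either one is a transfer of the allyl group from boron to the imine carbon within the adduct of an allylborane with an imine, over a ring of six, giving an aminoborane.

One group is swapped between the pentafluorophenyl member and the 4-chlorophenyl member: the aryl ring on C3, which has five ring fluorines in the pentafluorophenyl member and one chlorine para to the bond to C3 in the 4-chlorophenyl member. In both members, the left-hand side is the adduct. B2 carries two fluorines and a formal negative charge, and is bonded to N5 and to the methylene C7. N5 carries a methyl group and a formal positive charge, and is double-bonded to the methylene C9. C7 is joined to C3, and C3 is double-bonded to the terminal methylene C8. The right-hand side is the aminoborane, with no formal charges. B2 has three neighbours, its two fluorines and N5. N5 is singly bonded to C9, C9 to C8, and C8 to C3, and C7 is now the terminal methylene on C3.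

The new bond is C8-C9. C7-B2 breaks. C3-C7 rises to a double bond. C8-C3 drops to a single bond, and so does N5-C9.

The swapped group stands on C3 on both sides, directly on an atom whose bonds change, with C7 and C8 as its next neighbours through C3. B2 on the left-hand side lies two bonds from C3, through C7; C9 on the right-hand side lies two bonds from C3, through C8.

The four numbers rest on the structures optimised at B3LYP-D3(BJ)/def2-SVP; one definition serves both members: right-hand side less left-hand side, taken between the reactant and the product, each at its lowest located minimum; the reaction energies compared are electronic ones, for the gas phase; a difference of 1.0 kcal/mol or less is too close to call; above that, the lower reaction energy is the more negative or less positive one.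

The pentafluorophenyl member's reaction energy at B3LYP-D3(BJ)/def2-SVP amounts to -23.8 kcal/mol, the 4-chlorophenyl member's to -24.4 kcal/mol: too close to call, the difference being 0.6 kcal/mol.

Taken at B3LYP-D3(BJ)/def2-TZVP, the reaction energy is -22.1 kcal/mol in the pentafluorophenyl member's case and -23.6 kcal/mol in the 4-chlorophenyl member's: a difference of 1.5 kcal/mol, and the 4-chlorophenyl member lies lower.

On paper, the 4-chlorophenyl member's reaction forwards and the pentafluorophenyl member's backwards add up to an exchange, whose energy is the 4-chlorophenyl member's reaction energy less the pentafluorophenyl member's.

The pentafluorophenyl member's reaction energy shifts by +1.7 kcal/mol between B3LYP-D3(BJ)/def2-SVP and B3LYP-D3(BJ)/def2-TZVP; the 4-chlorophenyl member's shifts by +0.8 kcal/mol; that takes the difference from -0.6 kcal/mol to -1.5 kcal/mol: a change of 0.9 kcal/mol.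

Within the class (182 counted pairs from 134 reactions), this change of level shifts a reaction energy by 0.9 kcal/mol and the difference within a pair by 0.4 kcal/mol, median sizes; in eight pairs out of ten the difference changes by at most 0.8 kcal/mol; a lower member can be named at B3LYP-D3(BJ)/def2-SVP in 102 pairs: at B3LYP-D3(BJ)/def2-TZVP the same member is lower in 90, the other in none, and the call is too close in 12; the pairs counted for the class include this pair.

Given a further pair from this class, the difference at B3LYP-D3(BJ)/def2-SVP is kept as the estimate at B3LYP-D3(BJ)/def2-TZVP, with 0.8 kcal/mol either way covering eight cases out of ten; of the 102 ranked pairs the ranking survives in 90; single reaction energies are shifted at least twice as much, 0.9 kcal/mol against 0.4 kcal/mol in the median; what is measured is the change of level, not the error of either level.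

Held against that rule, this pair's difference changes by 0.9 kcal/mol, outside the rule's 0.8 kcal/mol; no ranking can be given at B3LYP-D3(BJ)/def2-SVP; at B3LYP-D3(BJ)/def2-TZVP the 4-chlorophenyl member is the lower.

How often such an estimate holds was counted on some computed cases of the class; for further cases it may hold less often.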